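`[CH:1]#[N+:5][CH2-:8].CC(=O)C1=CC(=O)[CH:9]=[CH:7]C1=O`

The bonds to make are C1-C7 and C8-C9, and nothing is drawn as broken outright; the step on the page is `[CH:1]#[N+:5][CH2-:8].CC(=O)C1=CC(=O)[CH:9]=[CH:7]C1=O>>CC(=O)C1=CC(=O)[C@H:9]2[CH2:8][N:5]=[CH:1][C@H:7]2C1=O`. The step drawn here, read from left to right, is a 1,3-dipolar cycloaddition of a nitrile ylide to an alkene.

Notes for later, left side. The ylide `[CH:1]#[N+:5][CH2-:8]` is a three-atom chain: C1 carries one hydrogen and a triple bond to N5, N5 carries a formal plus charge, and C8, a methylene end, carries a formal minus charge. The alkene `CC(=O)C1=CC(=O)[CH:9]=[CH:7]C1=O` is a quinone with an acetyl group on its six-membered ring. C7 and C9 are the two ring carbons joined by the reacting double bond, each with one hydrogen. C7 is bonded to the ketone carbon next to the acetyl-bearing carbon; C9 is bonded to the other ring ketone carbon.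

Right side: `CC(=O)C1=CC(=O)[C@H:9]2[CH2:8][N:5]=[CH:1][C@H:7]2C1=O` is one molecule with no formal charges, built from a five-membered ring fused to a six-membered ring. C7-C9 drops to a single bond and is the shared edge. The new ring runs C1, N5, C8, C9, C7. C1 now has a double bond to N5 and a single bond to C7, C8 is a methylene between N5 and C9, and C7 and C9 are both drawn as stereocentres.

Both levels are run on one set of geometries, from B3LYP-D3(BJ)/def2-SVP; a reaction energy is the difference between the separate, relaxed molecules of the two sides; the comparison is of electronic energies in the gas phase. At B3LYP/def2-SVP this step's reaction energy is -57.9 kcal/mol; at B3LYP-D3(BJ)/def2-SVP it is -64.8 kcal/mol, a shift of -6.9 kcal/mol. Over 262 counted steps of this class, the shift has a median of -7.4 kcal/mol, eight of ten from -9.0 kcal/mol to -6.1 kcal/mol; this step, one of those counted, lies inside that span. As to a further step of the class, the reaction energy at B3LYP-D3(BJ)/def2-SVP is estimated as the one at B3LYP/def2-SVP less 7.4 kcal/mol, with a margin of 1.6 kcal/mol (how far the span above reaches from its median); what the margin covers is the shift's spread among the counted steps, not the error of either level. For this step the rule yields -57.9 kcal/mol less 7.4 kcal/mol, that is -65.3 kcal/mol; the value computed at B3LYP-D3(BJ)/def2-SVP is -64.8 kcal/mol; the difference, 0.5 kcal/mol, is inside the margin. On the same geometries the more reliable ωB97M-V/def2-TZVP gives this step a reaction energy of -72.4 kcal/mol.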